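Notes to self on the loss of carbon dioxide from the bicyclic lactone `CC(C)(C)[C:5]1=[CH:10][C@:2]2(Cl)[C:9](=O)[O:3][C@H:1]1[CH:11]=[CH:8]2`.

Reading the drawing: C2 is a bridgehead that carries the chlorine and is bonded to the lactone carbonyl carbon C9, to C8 and to C10. C1 is the other bridgehead; it carries a hydrogen and is bonded to the ring oxygen O3, to C11 and to C5. The tert-butyl group sits on C5, right next to C1. The bridge between the bridgeheads is made of O3 and C9. The other two bridges are the drawn double bonds C8-C11 and C10-C5.

What has to happen to reach `CC(C)(C)[c:5]1[cH:1][cH:11][cH:8][c:2](Cl)[cH:10]1` and `O=[C:9]=[O:3]`? Two bonds break in the same step: C2-C9 breaks and C1-O3 breaks. That frees the bridge as carbon dioxide, where O3-C9 rises to a double bond. The six carbons left over, C1, C5, C10, C2, C8 and C11, make up the benzene ring of the product, with chlorine on C2 and the tert-butyl group on C5, so the two substituents are meta to each other.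

The whole reaction is `CC(C)(C)[C:5]1=[CH:10][C@:2]2(Cl)[C:9](=O)[O:3][C@H:1]1[CH:11]=[CH:8]2>>O=[C:9]=[O:3].CC(C)(C)[c:5]1[cH:1][cH:11][cH:8][c:2](Cl)[cH:10]1`.

Open questions: how high is the barrier for this step? What does the reaction energy come to? And how does the number differ from one level to another when the geometries are kept?

Convention for everything below: energies are given in electronic energy at B3LYP-D3(BJ)/def2-SVP in the gas phase, unless something else is named, and a barrier is counted from the reactant at its lowest located minimum. All structures were optimised at that level, and the other levels are single points on them.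

For the geometry's own level the calculation finds a barrier in electronic energy above the reactant at its lowest located minimum at B3LYP-D3(BJ)/def2-SVP in the gas phase that comes to 14.6 kcal/mol. Alongside it stands a reaction energy of -49.1 kcal/mol in electronic energy between the separate, relaxed molecules of the two sides at B3LYP-D3(BJ)/def2-SVP in the gas phase.

Next level, starting with the pair that shares a functional name. The single points yield a barrier in electronic energy above the reactant at its lowest located minimum at M06-2X/6-31G(d)//B3LYP-D3(BJ)/def2-SVP in the gas phase that comes to 20.6 kcal/mol. Against the geometry's own level, in electronic energy in the gas phase, the change from B3LYP-D3(BJ)/def2-SVP to M06-2X/6-31G(d)//B3LYP-D3(BJ)/def2-SVP raises the barrier, counted from the reactant at its lowest located minimum, by 6.0 kcal/mol. The products then come out with a reaction energy of -42.4 kcal/mol in electronic energy between the separate, relaxed molecules of the two sides at M06-2X/6-31G(d)//B3LYP-D3(BJ)/def2-SVP in the gas phase.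

Then the second basis set of that pair, which has a barrier in electronic energy above the reactant at its lowest located minimum at M06-2X/6-311+G(d,p)//B3LYP-D3(BJ)/def2-SVP in the gas phase that comes to 19.6 kcal/mol. Here in electronic energy in the gas phase, the change from B3LYP-D3(BJ)/def2-SVP to M06-2X/6-311+G(d,p)//B3LYP-D3(BJ)/def2-SVP raises the barrier, counted from the reactant at its lowest located minimum, by 5.0 kcal/mol. Its companion number is a reaction energy of -45.8 kcal/mol in electronic energy between the separate, relaxed molecules of the two sides at M06-2X/6-311+G(d,p)//B3LYP-D3(BJ)/def2-SVP in the gas phase.

Now the remaining level. The step is computed with a reaction energy of -44.8 kcal/mol in electronic energy between the separate, relaxed molecules of the two sides at ωB97M-V/def2-TZVP//B3LYP-D3(BJ)/def2-SVP in the gas phase. The saddle point gets a barrier in electronic energy above the reactant at its lowest located minimum at ωB97M-V/def2-TZVP//B3LYP-D3(BJ)/def2-SVP in the gas phase that comes to 19.6 kcal/mol. As for the shift, in electronic energy in the gas phase, the change from B3LYP-D3(BJ)/def2-SVP to ωB97M-V/def2-TZVP//B3LYP-D3(BJ)/def2-SVP raises the barrier, counted from the reactant at its lowest located minimum, by 5.0 kcal/mol.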